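Notes to self on the rearrangement of `CC(=O)CC(O)(O)C=O` into `C[C@]1(OC=O)CC1(O)O`; the labelled version is `C[C:1](C[C:4](O)(O)[CH:2]=O)=[O:8]>>C[C@:1]1([O:8][CH:2]=O)C[C:4]1(O)O`.

What sits where, read straight off the drawing. C1 is a ketone carbon: it carries a methyl group, the carbonyl oxygen O8, and a methylene group. That methylene links C1 to C4. C4 carries two hydroxyl groups and the aldehyde carbon C2, which has its own carbonyl oxygen and one hydrogen. In the product C1, the methylene carbon and C4 make a three-membered ring, both hydroxyl groups are still on C4, and O8 now bridges C1 and C2, so the old aldehyde group has turned into a formate ester hanging from C1.

The bookkeeping of bonds is then as follows. C4-C1 forms, and this is the bond that makes the small ring. C2-O8 forms. C4-C2 breaks. C1-O8 drops to a single bond. In short, the formyl group leaves C4 and ends up on O8. The reacting atoms C1, O8, C2 and C4 form a ring of four atoms at the transition state.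

Questions to carry along the path. Where do the atoms stand at the start of the stretch in which the bonds change, and what is the energy there? How high is the top, and where does it lie? Does the formyl group let go of C4 while O8 picks it up, or one after the other? And what is left to do on the product side?

Conventions, so I do not trip over them when rereading: energies are given in electronic energy at B3LYP-D3(BJ)/def2-SVP in the gas phase, unless something else is named, and a barrier is counted from the minimum at the reactant end of the path. Also, charges are IAO charges and bond orders are Wiberg bond orders in the IAO basis.

Start at the reactant end, and look at the distance from O8 to C2 and the distance across from C4 to C1, next to the bond that still holds the formyl group: at 1% of the stretch of the path in which the bonds change the electronic energy at B3LYP-D3(BJ)/def2-SVP in the gas phase is 28.6 kcal/mol above the minimum at the reactant end of the path, with C4-C1 at 2.19 Å (bond order 0.04), C2-O8 at 2.14 Å (0.10), C4-C2 at 1.63 Å (0.85).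

Next thing to look for is the top of the path. In the calculation the transition state lies at 48% of the stretch of the path in which the bonds change, and judged by how far the bond changes have come, the transition state is central. The climb comes out as a barrier in electronic energy above the minimum at the reactant end of the path at B3LYP-D3(BJ)/def2-SVP in the gas phase that comes to 72.8 kcal/mol. A single-point check on the same geometries has a barrier in electronic energy above the minimum at the reactant end of the path at ωB97M-V/def2-TZVP//B3LYP-D3(BJ)/def2-SVP in the gas phase that comes to 72.6 kcal/mol.

Now the product side. Here the things to check are the formate linkage, the old bond of the formyl group to C4, and the ring bond: at 74% of the stretch of the path in which the bonds change the electronic energy at B3LYP-D3(BJ)/def2-SVP in the gas phase is 60.9 kcal/mol above the minimum at the reactant end of the path, with C4-C1 at 1.72 Å (bond order 0.70), C2-O8 at 1.44 Å (0.86), C4-C2 at 2.31 Å (0.09).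

Last open question, the handover of the formyl group, and the computed bond orders settle it: along the path C4-C2 and C2-O8 change together.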